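How much energy stands between a carbon radical and its new carbon-carbon bond in this case? Look at the step as drawn: `c1cc(Oc2cccc([C@H]3SCC(N3[CH:9]CC(O)=O)=O)c2)ccc1C(C)(C)C.C([CH:1]=[CH2:3])#N>>C1S[C@@H](N([C@@H:9](CC(O)=O)[CH2:3][CH:1]C#N)C1=O)c1cccc(c1)Oc1ccc(C(C)(C)C)cc1`. What happens here is an addition of a carbon radical to an alkene bearing an acceptor group.

Now read the two partners. Where does the unpaired electron sit in the substrate? On C9. That carbon carries one hydrogen, a ring nitrogen and a methylene group leading to the carboxylic acid. The ring nitrogen belongs to a five-membered ring that also holds sulfur. In the acrylonitrile, C3 is the methylene end of the double bond, and C1 bears the cyano group.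

Which bonds change? C9-C3 forms, and no drawn bond breaks. C3-C1 becomes single, and in the product the radical centre stands on C1, right beside the cyano group.

That leaves you two questions on geometry: how long is the new bond at the transition state, and how far has C3-C1 changed there? In the reactant you find a C3-C1 separation of 1.33 Å in the path's first minimum. The transition state shows C9-C3 measuring 2.28 Å at the saddle, with a C3-C1 distance of 1.36 Å in the transition structure. And the product? It has C9-C3 measuring 1.55 Å at the path's product end, with a C3-C1 distance of 1.49 Å at the path's product end.

Now to the energy: barriers start from the two partners' complex, as gas-phase free energy (298 K, 1 atm, Grimme's treatment of low modes). Both geometries and energies stem from OrbMol v2 (a neural network potential). How high is the climb? The calculation returns a 7.8 kcal/mol barrier. And where does the step finish? You arrive at a reaction energy of -17.7 kcal/mol, between the minima at either end. One arrangement and conformer of the partners was followed, and a lower one may exist. The potential approximates ωB97M-V/def2-TZVPD.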